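`C1COC(/[CH:6]=[CH:5]/[CH2:2][O:1][C:9]#[N:3])O1`

The ring of reacting atoms at the saddle point has six members: O1, C2, C5, C6, N3 and C9. The step they belong to is drawn as `C1COC(/[CH:6]=[CH:5]/[CH2:2][O:1][C:9]#[N:3])O1>>C1COC([C@@H:6]([N:3]=[C:9]=[O:1])[CH:5]=[CH2:2])O1`.

What does the reactant hold? In `[N:3]#[C:9][O:1][CH2:2]/[CH:5]=[CH:6]/C1OCCO1` a chain runs C6, C5, C2, O1, C9, N3, with C6 and N3 as its two ends. C5-C6 is a double bond and C2 is a methylene carbon bonded to O1. O1 carries the cyano group, in which C9 is triple-bonded to N3. Besides its hydrogen, C6 carries a five-membered ring holding two oxygen atoms.

What must happen to reach `[CH2:2]=[CH:5][C@H:6]([N:3]=[C:9]=[O:1])C1OCCO1`? In this structure N3 is bonded to C6, and O1 has lost its link to C2. So N3-C6 forms and O1-C2 breaks: one bond forms and one breaks in this step. O1 starts with two neighbours, C2 and C9, and ends with C9 alone. N3 starts with C9 alone and ends with C9 and C6.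

What becomes of the remaining bonds of the chain? C9-O1 rises to a double bond and N3-C9 drops to a double bond, so an isocyanate group stands on C6. C2-C5 rises to a double bond and C5-C6 drops to a single bond, so C2 becomes the methylene end of a vinyl group.

Does the five-membered ring take part? None of its bonds changes, and it stays on C6 as drawn. C6 now bears four different groups: its hydrogen, N3, C5 and the ring carbon. The product is drawn as a single stereocentre at that atom.

How high is the step?

Each number in a solvent rests on single points at the gas-phase geometries, in electronic energy at B3LYP-D3(BJ)/def2-SVP, and is set against the gas phase; the barrier is counted from the minimum at the reactant end of the path; up to 0.5 kcal/mol counts as about the same. The calculation gives a barrier of 14.2 kcal/mol in the gas phase.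

For acetonitrile, the conductor-like model lowers the barrier by 0.3 kcal/mol; SMD lowers it by 0.8 kcal/mol: the first counts as about the same as in the gas phase. For toluene, the conductor-like model lowers the barrier by 0.2 kcal/mol; SMD lowers it by 0.6 kcal/mol: the first counts as about the same as in the gas phase. Acetonitrile and toluene leave the barrier about where the other does, 0.1 kcal/mol apart, both in the conductor-like model.

The charges are IAO charges. The labelled atoms are O1, C2, C5, C6, N3 and C9 of the chain as drawn, where N3-C6 forms, O1-C2 breaks, C9-O1 and C2-C5 rise to double bonds, N3-C9 drops to a double bond and C5-C6 drops to a single bond. The labelled atoms bear 0.19 e more charge, whatever its sign, at the transition state than at the reactant end of the path. In every 100 steps computed alike whose labelled atoms bear over 0.10 e more charge, signs aside, at the transition state, acetonitrile in the conductor-like model lowers the barrier in 64, raises it in 16 and leaves it about the same in 20: this step belongs to the 20 with about the same barrier; in SMD acetonitrile lowers this step's barrier.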